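Bonds to track in `N[C:4](=[C:3]=O)/[CH:5]=[CH:6]\N>>N[C:4]1=[CH:5][CH:6](N)[C:3]1=O`: C6-C3, C4-C3, C4-C5 and C5-C6. In this step a carbon-carbon bond forms, a carbon-carbon single bond becomes a double bond and two carbon-carbon double bonds become single bonds; the steps of its class, steps that start from one molecule, taken from a public data set and computed anew, all share this pattern of bonds between the same elements. Membership goes by the changing bonds and by which of them share an atom, not by what else the molecule bears; the largest member has 10 non-hydrogen atoms.

The reactant is an open-chain vinylketene with two amino groups on its four-carbon chain. C3 is the central ketene carbon, doubly bonded to its oxygen on one side and to C4 on the other. C4 bears one amino group and is singly bonded to C5. C5 bears one hydrogen and is doubly bonded to C6. C6, the other end of the chain, bears the second amino group and one hydrogen, and that amino group is drawn on the same side of C5-C6 as C4. C6-C3 forms, a new bond between the two chain ends. In the same step C4-C3 drops to a single bond, C4-C5 rises to a double bond, and C5-C6 drops to a single bond. At the saddle point the reacting atoms form a ring of four atoms. The product is a cyclobutenone, a four-membered carbon ring: C3 is now a ring ketone carbon bonded to C4 and C6, and C6 now bears an amino group, a hydrogen and two ring carbons, all by single bonds.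

Both barriers are electronic energies in the gas phase, counted from the minimum at the reactant end of the path, on geometries from B3LYP-D3(BJ)/def2-SVP. From B3LYP-D3(BJ)/def2-SVP to ωB97M-V/def2-TZVP this step's barrier goes from 29.9 kcal/mol to 32.8 kcal/mol: by +2.9 kcal/mol. The class's own record, 388 steps computed alike: a median move of +1.2 kcal/mol, eight of ten from -0.1 kcal/mol to +2.5 kcal/mol: this step lies over the upper end of that span. The class moves by +1.2 kcal/mol in the median, by less than its allowance; on a single step the median may help or not; what carries over to a next step computed alike is the barrier at B3LYP-D3(BJ)/def2-SVP plus the class's median, with an allowance of 1.3 kcal/mol, as an estimate of the barrier at ωB97M-V/def2-TZVP: in the class itself that held for eight of ten or more of the steps. Left as it stands, this step's 29.9 kcal/mol at B3LYP-D3(BJ)/def2-SVP lies 2.9 kcal/mol from its barrier at ωB97M-V/def2-TZVP; the class's median added gives a sum of 31.1 kcal/mol, 1.7 kcal/mol away: outside the allowance. The 388 steps counted include this step.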